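Start at the reactant end of the path, where no bond has begun to change yet. The reaction as drawn, with labels on the reacting atoms: `[CH2:8]=[O+:5][O-:3].CC(=O)N[C:6](C)=[CH2:2]>>CC(=O)N[C@@:6]1(C)[CH2:8][O:5][O:3][CH2:2]1`. As drawn, from left to right, this step is a 1,3-dipolar cycloaddition of a carbonyl oxide to an alkene.

Note to self: go through the left side atom by atom. The carbonyl oxide is a chain of three atoms, C8, O5 and O3. C8 is a bare methylene end, with two hydrogens, doubly bonded to O5. O5 is the middle atom and carries the formal plus charge. O3 is the terminal oxygen, singly bonded to O5, and carries the formal minus charge. The molecule is neutral overall, and no group beyond those two hydrogens stands on the chain.

The alkene is where the substituents are. Its double bond runs between C6 and C2. C2 is a second bare methylene end, again with two hydrogens. C6 carries two groups: a methyl group and the nitrogen of an acetamide unit. That nitrogen holds one hydrogen and an acetyl group, whose carbonyl stays as drawn on both sides of the arrow. All the substitution at the reacting carbons stands on C6, which has no hydrogen.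

Now the right side. The product has a five-membered ring running C6, C8, O5, O3, C2 and back to C6. Two bonds form in this step: C8-C6 joins the oxide carbon to the substituted alkene carbon, and O3-C2 joins the terminal oxygen to the methylene end. Two bonds drawn double on the left come out single: C8-O5 drops to a single bond, and C6-C2 drops to a single bond. No atom leaves; everything in both molecules ends up in the one product. O5 and O3 stay bonded to each other and end as the two ring oxygens, with both formal charges gone. C6 ends with four single bonds: to the methyl group, the amide nitrogen, C8 and C2. In the ring, C8 and C2 are each a methylene next to an oxygen and each bonded to C6, so the ring as drawn does not tell which carbon came from which molecule; the labels do. The methyl group and the acetamide unit are the ring's only substituents, both on C6. The transition state between these two ends has an endo shape. Endo and exo go by the alkene's methyl group here, and not by its amide group.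

Counted from the complex of the two partners, the energies are electronic, at B3LYP-D3(BJ)/def2-SVP in the gas phase; how far a bond has come is measured by the share made of its change in Wiberg bond order from end to end of the path. The step has a barrier of 3.3 kcal/mol and a reaction energy of -54.5 kcal/mol. The saddle point has C8-C6 at 2.37 Å (bond order 0.24) and O3-C2 at 2.27 Å (bond order 0.25). The 66 steps of its class, computed alike, have a median of 21% for how far the two forming bonds have come at the saddle point, and eight of ten lie between 17% and 27%; here it is 23% on the mean: this step lies inside that span. Up to a reaction energy of -52.5 kcal/mol, their median, these steps make up the more downhill half, with saddle points at a median of 20%; the other half at 25%: in this class the bonds have come less far at the saddle points of the more downhill steps; this step is of the more downhill half. Three classes computed alike, in the order of their median reaction energies, each with that median and with the median of how far the bonds have come at its saddle points: this step's own class, 66 steps: -52.5 kcal/mol, 21%; 75 steps of the kind a transfer of two hydrogens from formic acid to an imine, drawn as one step: -19.4 kcal/mol, 50%; 198 steps of the kind a retro-Diels-Alder loss of an alkyne from a 7-oxanorbornadiene to a furan: +11.1 kcal/mol, 60%. On a next step of this step's class allow for 6 points to either side of the class's median: eight of ten or more of its steps lie within that; less far the more downhill that next step is.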